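`N#C[C:2]1(C#N)[CH2:5][N:6]1c1ccc(C(F)(F)F)cc1`

One group separates these two reactions: the substituent on N6 is 4-(trifluoromethyl)phenyl in `N#C[C:2]1(C#N)[CH2:5][N:6]1c1ccc(C(F)(F)F)cc1` and 2-furyl in `N#CC1(C#N)CN1c1ccco1`. Everything else in the two reactants is identical. Each is a three-membered ring of two carbons and one nitrogen, and one of those carbons carries two cyano groups. In the first member, the trifluoromethyl group stands on the phenyl ring opposite the point of attachment; in the second, the furan ring is joined through the carbon beside its oxygen.

Both reactions open the ring in the same way: C2-C5 breaks, and N6-C5 rises to a double bond, giving `[CH2:5]=[N+:6](c1ccc(C(F)(F)F)cc1)[C-:2](C#N)C#N` and `[CH2:5]=[N+:6](c1ccco1)[C-:2](C#N)C#N`. The varied group stands on N6, one end of N6-C5. That places it next to C5, an end of the bond that breaks, while C2 lies next to N6 through the ring bond that stays. Neither group is bonded to C2 or C5.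

How high is the barrier with each group, and does the change on N6 reach the bond that breaks? Energies are taken up here in one convention: unless something else is named, an energy here is an electronic energy at ωB97M-V/def2-TZVP on geometries from B3LYP-D3(BJ)/def2-SVP in the gas phase, and a barrier is counted from the reactant at its lowest located minimum. For the ring opening, going from the 4-(trifluoromethyl)phenyl member to the 2-furyl member raises the barrier in electronic energy above the reactant at its lowest located minimum at ωB97M-V/def2-TZVP//B3LYP-D3(BJ)/def2-SVP in the gas phase by 1.3 kcal/mol, from 33.2 kcal/mol to 34.5 kcal/mol.

The two transition states can now be set side by side, with charges are IAO charges and bond orders are Wiberg bond orders in the IAO basis, at B3LYP-D3(BJ)/def2-SVP. The bond to examine is C2-C5, together with the charges at its two ends. How far has its breaking gone in each member, and what do C2 and C5 carry at that point? In the calculation, the two members are about the same in the share of its change in bond order that C2-C5 has made, the charge on C2 and the charge on C5, all at the transition state. As for the position along the path, the transition state is central in both members.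

Where does each ring opening end? For the two open products, the reaction energy in electronic energy between the separate, relaxed molecules of the two sides at ωB97M-V/def2-TZVP//B3LYP-D3(BJ)/def2-SVP in the gas phase for the 2-furyl member, 9.7 kcal/mol, is higher than that for the 4-(trifluoromethyl)phenyl member, 8.1 kcal/mol.

The same pair of barriers can also be read from the method that produced the geometries: the barrier in electronic energy above the reactant at its lowest located minimum at B3LYP-D3(BJ)/def2-SVP in the gas phase for the 4-(trifluoromethyl)phenyl member, 25.0 kcal/mol, is lower than that for the 2-furyl member, 26.7 kcal/mol.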